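Which bonds have to be made and which broken in `COC(=O)[N-:4]/[N+:5](C)=[N:2]/C.C1[CH:3]=[CH:6]1>>COC(=O)[N:4]1[N:5](C)[N:2](C)[C@H:3]2C[C@@H:6]12`? The step drawn here, read from left to right, is a 1,3-dipolar cycloaddition of an azimine to an alkene. Two bonds form, N2-C3 and N4-C6, and as drawn none breaks outright. What is the molecule on the left, `C/[N:2]=[N+:5](\C)[N-:4]C(=O)OC`? It is an open chain of three nitrogens, N2, N5 and N4. N2, at one end of the chain, bears a methyl group and carries a double bond to N5. N5, the middle atom, bears a methyl group of its own and a formal positive charge. N4, at the other end, bears a methoxycarbonyl group and a formal negative charge, and a single bond joins it to N5. And the partner, `[CH:6]1=[CH:3]C1`? It is cyclopropene: a ring of three carbons in which C3 and C6 share the double bond, each of them bears one hydrogen, and the third ring atom is a methylene carbon. Which atoms pair up? N2 pairs with C3, and N4 pairs with C6. What happens to the bonds already there? N2-N5 drops to a single bond, and C3-C6 drops to a single bond. N5-N4 is drawn as a single bond on both sides of the arrow. What shape does the transition state have? It is exo, with the reacting atoms in a ring of five atoms. And what is new in the product? A ring of N2, N5, N4, C6 and C3 now shares its C3-C6 edge with the three-carbon ring, and both formal charges are gone. N2 now bears its methyl group and C3, and N4 bears its methoxycarbonyl group and C6. On geometries from B3LYP-D3(BJ)/def2-SVP throughout: electronic energies in the gas phase, with barriers from the complex of the two partners. The two molecules first bind to a complex that lies 7.3 kcal/mol below them at B3LYP-D3(BJ)/def2-SVP; the saddle point lies above that complex and 1.7 kcal/mol below the separated molecules: hence the barriers here count from the complex. One caution: in a basis of this size each partner borrows the other's basis functions once the two are close, which lowers the complex and the transition state by a few kcal/mol against the separated molecules (basis-set superposition). From B3LYP-D3(BJ)/def2-SVP to B3LYP-D3(BJ)/def2-TZVP this step's barrier goes from 5.6 kcal/mol to 7.6 kcal/mol: by +2.0 kcal/mol. Among the 186 steps of its class computed alike the median move is +2.9 kcal/mol; between +2.0 kcal/mol and +3.9 kcal/mol lie eight of ten: this step lies at the lower edge of that span. A next step of this class computed alike: its barrier at B3LYP-D3(BJ)/def2-SVP plus the class's median, give or take 1.0 kcal/mol, is what to expect at B3LYP-D3(BJ)/def2-TZVP: it held in eight of ten or more of these steps. On this step itself 5.6 kcal/mol with the median added gives 8.5 kcal/mol, 0.9 kcal/mol from the 7.6 kcal/mol at B3LYP-D3(BJ)/def2-TZVP: within that allowance; taken as it is, the barrier at B3LYP-D3(BJ)/def2-SVP misses that at B3LYP-D3(BJ)/def2-TZVP by 2.0 kcal/mol; this step is itself among the 186 steps counted.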